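Student: In this shift of a cyano group from carbon to nitrogen, what happens along the way, and how high is the climb?

Let us begin at the reactant end, where every bond is still as drawn. The reactant is `C[C:5](C)([C:1]#N)/[C:3](O)=[N:8]/N`. C5 is a carbon with four carbon neighbours: two methyl groups, the cyano carbon C1, and C3. C3 carries a hydroxyl group and is double-bonded to N8, and N8 in turn carries an amino group. The product is `C[C:5](C)=[C:3](O)[N:8](N)[C:1]#N`. Compare the two drawings and the changes can be read off directly. The cyano group sits on C5 in the reactant and on N8 in the product. N8-C1 forms. C5-C1 breaks. In the drawings C5-C3 rises to a double bond, and C3-N8 drops to a single bond. The atoms C1, C5, C3 and N8 are the ones involved, and at the transition state the reacting atoms form a ring of four atoms.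

That leaves several things open. Where on the path does the transition state lie? How does the making of N8-C1 stand against the loss of C5-C1 as the path proceeds? And how high is the barrier?

Two conventions are needed for what comes next. On the energies, unless something else is named, an energy here is an electronic energy at B3LYP-D3(BJ)/def2-SVP in the gas phase, and a barrier is counted from the minimum at the reactant end of the path. On the bonding measures, the bond orders are of Wiberg's kind, in the IAO basis and the charges are IAO charges.

Now walk along the path and keep your eye on C1, the migrating carbon, and on its two partners N8 and C5. In the middle of the stretch, at 50% of the stretch of the path in which the bonds change the electronic energy at B3LYP-D3(BJ)/def2-SVP in the gas phase is 59.2 kcal/mol above the minimum at the reactant end of the path, with N8-C1 at 1.57 Å (bond order 0.68), C5-C1 at 1.72 Å (0.72). Look at both lengths and both bond orders there, and note that C1 is held from two sides.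

For each of the two bonds one can also ask where its own change is at its midpoint. In the calculation, N8-C1 reaches half of its change at 45% of the stretch of the path in which the bonds change. For the other bond, C5-C1 reaches half of its change at 63% of that stretch.

Next comes the question of the top of the path. As computed, the transition state comes at 65% of that stretch, and judged by how far the bond changes have come, the transition state is late. As for the shape of the profile, the path runs in one stage.

How high is that top? The path itself has a barrier in electronic energy above the minimum at the reactant end of the path at B3LYP-D3(BJ)/def2-SVP in the gas phase that comes to 62.5 kcal/mol. Energies taken on the same geometries with the second method yield a barrier in electronic energy above the minimum at the reactant end of the path at ωB97M-V/def2-TZVP//B3LYP-D3(BJ)/def2-SVP in the gas phase that comes to 66.8 kcal/mol.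

Finally, go past the top to the product end of the stretch and look once again at C1 and its two partners, and at where the energy stands: at 98% of the stretch of the path in which the bonds change the electronic energy at B3LYP-D3(BJ)/def2-SVP in the gas phase is 48.2 kcal/mol above the minimum at the reactant end of the path, with N8-C1 at 1.36 Å (bond order 1.11), C5-C1 at 2.40 Å (0.07).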